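Let us put on the board what the forecaster could see, and what not. It had the two drawings, the list of bonds that change, and the method; it had none of the calculated values. The reactant is `C[C@@H](O)C(N)=O`, with labels `C[C@@H:8](O)[C:1](=O)[NH2:5]`. The products are `C[CH2:8]O` and `[NH:5]=[C:1]=O`. We read off the drawings what has to happen. C8 carries a methyl group and a hydroxyl group and is bonded to the carbonyl carbon C1. C1 is bonded to N5, and N5 carries H5. Between reactant and products C8-C1 breaks, N5-H5 breaks, and C8-H5 forms. The reacting atoms C8, C1, N5 and H5 form a ring of four atoms at the transition state.

Now the reasoning from the drawings alone. The forecaster reasoned that a four-membered reacting ring is an awkward arrangement and that a hydrogen delivered to a saturated carbon should cost a great deal. It thought of related four-centre shifts with carbon-carbon cleavage as its yardstick for the barrier. The forecaster judged the hydroxyl group on C8 to cut both ways, with C8 expected to become carbanion-like and the neighbouring oxygen expected to give only slight inductive help. It assumed that a pure functional with a small basis would give barriers somewhat on the low side, and it should therefore come as no wonder that its estimate was placed at the bottom of its yardstick.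

For the geometry, the forecaster argued that C8-C1 should be strongly stretched, since C8 would have to free an orbital to take up the hydrogen. H5 was expected to be in flight between N5 and C8, having substantially left nitrogen. On the look of the transition state, the forecaster reasoned that an energy-consuming reaction with a heavily broken carbon-carbon bond would lean toward the product side. It thought the hydrogen transfer would weigh against that, and it concluded that the transition state would be late.

The saddle point and the energies at B97-D3/def2-mSVP are those of the data set of Grambow, Pattanaik and Green: electronic energies in the gas phase, each side as the set optimised it, the molecules of a side together as one complex. The set checked that the motion of the imaginary mode fits the bonds that change and reports no path followed down from the saddle point. Bond orders (Wiberg, IAO basis) and IAO charges are ours, at B3LYP-D3(BJ)/def2-SVP on the set's geometries, as is any energy named at that level.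

We take the carbon-carbon bond to begin with. The optimised structures have C8-C1 measuring 1.55 Å in the reactant and C8-C1 measuring 2.11 Å at the transition state. On that stretched bond, the forecast of 2.05 Å for C8-C1 is 0.06 Å shorter than the calculated value and counts as a hit.

Then the hydrogen. On the nitrogen side we find N5-H5 measuring 1.01 Å in the reactant and N5-H5 measuring 1.30 Å at the transition state. On the carbon side the saddle point shows C8-H5 measuring 1.42 Å, to be set beside C8-H5 measuring 1.11 Å in the products' complex. The blind forecast of 1.42 Å for C8-H5 at the transition state is exactly the calculated value and counts as a hit.

Lengths are one way of asking how much of each bond is there; bond orders are another. At the saddle point the analysis gives a C8-C1 bond order of 0.33, an N5-H5 bond order of 0.39 and a C8-H5 bond order of 0.32. The bond between the carbonyl carbon and nitrogen comes with a C1-N5 bond order of 1.54. Expressed as shares: C8-C1 has made 64% of its change in bond order, N5-H5 has made 56% of its change in bond order, and C8-H5 has made 34% of its change in bond order. For the new bond against the two old ones, at the transition state, C8-C1 is further along than C8-H5, and N5-H5 is further along than C8-H5 at the transition state. We also note a synchronicity of 0.83 at the transition state.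

What do the charges on the four ring atoms say? C8 has a charge of 0.05 e on C8 in the reactant and a charge of -0.11 e on C8 at the transition state. H5 has a charge of 0.27 e on H5 in the reactant and a charge of 0.31 e on H5 at the transition state.

That brings us to where the saddle point stands between the two sides. On average the three forming and breaking bonds stand at 51% of their change in bond order. The blind forecast that the transition state would be late does not hold: this is a central transition state.

The energies come at the end of the board. The two sides differ by a 10.5 kcal/mol reaction energy. For the way back there is a reverse barrier of 73.8 kcal/mol above the products' complex. In the forward direction the calculation has a barrier of 84.3 kcal/mol above the reactant. Against this value, the blind forecast of 74.0 kcal/mol for the barrier lies 10.3 kcal/mol under the calculated value.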